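Notes for later, starting from the drawing: `[CH:7]#[N+:6][NH-:4].O=[N+]([O-])[C:8]1=[CH:9]CCCC1>>O=[N+]([O-])[C@:8]12CCCC[C@H:9]1[CH:7]=[N:6][NH:4]2`. C8 carries the nitro group and is double-bonded to C9, and both are atoms of the six-membered ring. C9 carries one hydrogen. In the other molecule, C7 is a terminal carbon with one hydrogen, triple-bonded to N6, which bears the formal plus charge. N4 carries one hydrogen and the formal minus charge. New bonds C7-C9 and N4-C8 form, C9-C8 drops to a single bond, C7-N6 drops to a double bond, and a five-membered ring closes onto the six-membered one.

The step drawn here, read from left to right, is a 1,3-dipolar cycloaddition of a nitrile imine to an alkene.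

The forecaster reasoned that the nitro group would leave the double bond strongly short of electrons. It expected C9 to be the accepting carbon. The forecaster thought the carbon end C7 should pair well with C9. It judged the unsubstituted dipole to be highly reactive. Both points should ease the climb. The forecaster expected the trisubstituted alkene and the quaternary carbon C8 to work against it. For the overall energy, the forecaster reasoned that two pi bonds would be traded for two sigma bonds. It thought the formal charge separation would vanish in the neutral ring. It expected the lost conjugation between nitro group and alkene to offset only part of that gain.

Now the energies: unless something else is named, an energy here is an electronic energy at ωB97M-V/def2-TZVP on geometries from B3LYP-D3(BJ)/def2-SVP in the gas phase and a barrier is counted from the separated molecules. At the saddle point the reacting atoms form a ring of five atoms, and the calculation places it at a 6.1 kcal/mol barrier in electronic energy above the separated molecules at ωB97M-V/def2-TZVP//B3LYP-D3(BJ)/def2-SVP in the gas phase. The blind forecast of 8.0 kcal/mol for the barrier in electronic energy above the separated molecules at ωB97M-V/def2-TZVP//B3LYP-D3(BJ)/def2-SVP in the gas phase turned out 1.9 kcal/mol too high, which counts as a hit.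

Then up the ladder of energy kinds. Zero-point energy is the vibrational energy a molecule keeps even at absolute zero. Counting it in gives a 7.7 kcal/mol barrier in electronic energy with zero-point energy above the separated molecules at ωB97M-V/def2-TZVP//B3LYP-D3(BJ)/def2-SVP in the gas phase. As a cross-check, at B3LYP-D3(BJ)/def2-SVP in the gas phase, electronic energy with zero-point energy in place of electronic energy raises the barrier, counted from the separated molecules, by 1.6 kcal/mol. Next comes a 7.0 kcal/mol barrier in enthalpy above the separated molecules at ωB97M-V/def2-TZVP//B3LYP-D3(BJ)/def2-SVP in the gas phase. The same check for this kind: at B3LYP-D3(BJ)/def2-SVP in the gas phase, enthalpy in place of electronic energy moves the barrier, counted from the separated molecules, by 0.9 kcal/mol: the two values count as about the same.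

Free energy is the next rung, with a 19.7 kcal/mol barrier in free energy (harmonic, 1 atm) above the separated molecules at ωB97M-V/def2-TZVP//B3LYP-D3(BJ)/def2-SVP in the gas phase. Beside it, at B3LYP-D3(BJ)/def2-SVP in the gas phase, free energy (harmonic, 1 atm) in place of electronic energy raises the barrier, counted from the separated molecules, by 13.6 kcal/mol. Treating the low modes differently gives a 19.9 kcal/mol barrier in free energy (low modes after Grimme, 1 atm) above the separated molecules at ωB97M-V/def2-TZVP//B3LYP-D3(BJ)/def2-SVP in the gas phase. Changing the standard state on the harmonic value gives a 17.8 kcal/mol barrier in free energy (harmonic, 1 M) above the separated molecules at ωB97M-V/def2-TZVP//B3LYP-D3(BJ)/def2-SVP in the gas phase. With both changes in place, the saddle point stands at an 18.0 kcal/mol barrier in free energy (low modes after Grimme, 1 M) above the separated molecules at ωB97M-V/def2-TZVP//B3LYP-D3(BJ)/def2-SVP in the gas phase.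

Last, where the step leads. The path ends on a reaction energy of -66.0 kcal/mol in electronic energy between the minima at the two ends of the path at ωB97M-V/def2-TZVP//B3LYP-D3(BJ)/def2-SVP in the gas phase. The same minima carry a reaction energy of -57.1 kcal/mol in electronic energy between the minima at the two ends of the path at B3LYP-D3(BJ)/def2-SVP in the gas phase. The separated sides show a reaction energy of -71.5 kcal/mol in electronic energy between the separate, relaxed molecules of the two sides at ωB97M-V/def2-TZVP//B3LYP-D3(BJ)/def2-SVP in the gas phase. The blind forecast of -56.0 kcal/mol for the reaction energy in electronic energy between the separate, relaxed molecules of the two sides at ωB97M-V/def2-TZVP//B3LYP-D3(BJ)/def2-SVP in the gas phase turned out 15.5 kcal/mol too high.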